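Groups on the reacting atoms, read from the reaction as drawn: `COC[C:5]([C-:8](C#N)[N+:7](C)=[CH2:1])=[O:4]>>COC[C:5]1=[C:8](C#N)[N:7](C)[CH2:1][O:4]1`. As drawn, from left to right, this step is a ring closure of an acyl azomethine ylide to a 4-oxazoline. On the left, C8 carries the formal negative charge and a cyano group, and its two other neighbours are N7 and the carbonyl carbon C5. N7 carries the formal positive charge and a methyl group, and it is double-bonded to C1, a methylene end with two hydrogens. C5 bears a methoxymethyl group and is double-bonded to O4. The reactant is an open chain, and its two formal charges sit on neighbouring atoms. The product is a neutral five-membered ring of three carbons, one nitrogen and one oxygen. The one new bond is C1-O4, which closes the ring between the methylene end and the carbonyl oxygen. No bond breaks outright between any pair of atoms. C5-O4 drops to a single bond, N7-C1 drops to a single bond, and C8-C5 rises to a double bond. N7 has three single bonds on the product side, to its methyl group, C1 and C8. Electronic energies in the gas phase are used throughout; a reaction energy is the difference between the reactant and the product, each at its lowest located minimum; the geometries come from B3LYP-D3(BJ)/def2-SVP and stay the same at both levels. This step's reaction energy is -7.3 kcal/mol at M06-2X/def2-TZVP and -8.9 kcal/mol at ωB97M-V/def2-TZVP: the reaction energy shifts by -1.6 kcal/mol. In this class, with 55 steps counted, the median shift is -1.2 kcal/mol, with eight of ten between -1.5 kcal/mol and -0.7 kcal/mol; among those counted, this step lies under that span. For a further step of this class, the estimate of the reaction energy at ωB97M-V/def2-TZVP is the value at M06-2X/def2-TZVP less 1.2 kcal/mol, give or take 0.5 kcal/mol (how far that span reaches from its median); the margin tells how well the one level can stand in for the other in this class, not how accurate either is. On this step: -7.3 kcal/mol less 1.2 kcal/mol gives -8.5 kcal/mol, against -8.9 kcal/mol at ωB97M-V/def2-TZVP; the difference, 0.4 kcal/mol, is inside the margin; taken over unchanged, the value at M06-2X/def2-TZVP would lie 1.6 kcal/mol from the one at ωB97M-V/def2-TZVP; since the margin is the span's longer side, a step beyond the end nearer the median can still lie inside it.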